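`N[C:2](C[N:9]=[CH2:7])([OH:8])[CH2:3]O`

Trust nothing that cannot be read off the drawing, and begin there. C2 carries four groups: an amino group, the hydroxyl group O8-H8, the hydroxymethyl carbon C3, and a methylene that leads on to N9. N9 is double-bonded to the terminal methylene carbon C7. The reaction as drawn is `N[C:2](C[N:9]=[CH2:7])([OH:8])[CH2:3]O>>N[C:2](C[N:9]([CH3:7])[CH2:3]O)=[O:8]`.

Now set the two sides against each other. C3 changes partners: C3-C2 breaks and C3-N9 forms. H8 changes partners too: O8-H8 breaks and C7-H8 forms. C2-O8 rises to a double bond, and C7-N9 drops to a single bond. On the right-hand side, C2 is the carbon of an amide group, and N9 carries three carbons: a methyl group, the hydroxymethyl group and the methylene that leads to C2. Two bonds form and two break, and at the transition state the reacting atoms form a ring of six atoms.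

A number means nothing until its terms are fixed. The level is B3LYP-D3(BJ)/def2-SVP in the gas phase and the energies are given in electronic energy, unless something else is named; a barrier is counted from the minimum at the reactant end of the path. The bond orders are of Wiberg's kind, in the IAO basis.

Start with the two atoms that change partners. Where does C3 stand between C2 and N9, and where does H8 stand between O8 and C7? 26% into the stretch of the path in which the bonds change, the electronic energy at B3LYP-D3(BJ)/def2-SVP in the gas phase stands at 57.4 kcal/mol above the minimum at the reactant end of the path; C7-H8 is 2.04 Å long (bond order 0.04), C3-N9 is 2.26 Å long (0.10), O8-H8 is 0.98 Å long (0.82), C3-C2 is 2.14 Å long (0.61).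

Where, then, does the transition state lie? The transition state lies at 58% of the stretch of the path in which the bonds change. Judged by how far the bond changes have come, the transition state is early.

Look again at the same atoms at that point. Does C3 still hold to C2, and what hold has it taken on N9? 58% into the stretch of the path in which the bonds change, the electronic energy at B3LYP-D3(BJ)/def2-SVP in the gas phase stands at 75.4 kcal/mol above the minimum at the reactant end of the path; C7-H8 is 1.80 Å long (bond order 0.17), C3-N9 is 2.04 Å long (0.45), O8-H8 is 1.04 Å long (0.68), C3-C2 is 2.41 Å long (0.23).

The point at 58% of that stretch is not the path's end: its energy stands 102.5 kcal/mol above the minimum at the product end of the path. The step shows a reaction energy in electronic energy between the minima at the two ends of the path at B3LYP-D3(BJ)/def2-SVP in the gas phase that comes to -27.1 kcal/mol.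

How high is the barrier of this step? The calculation gives a barrier of 75.4 kcal/mol in electronic energy above the minimum at the reactant end of the path at B3LYP-D3(BJ)/def2-SVP in the gas phase. Beside it stands a barrier of 88.6 kcal/mol in electronic energy above the minimum at the reactant end of the path at ωB97M-V/def2-TZVP//B3LYP-D3(BJ)/def2-SVP in the gas phase. The path runs in one stage.

That leaves the sequence of the bonds, and a sceptic checks it pair by pair. Do O8-H8 and C7-H8, the two bonds of the travelling hydrogen, change one after the other? Along the path O8-H8 and C7-H8 change together.

And how do those two stand against C3-C2? Along the path C7-H8 lags behind C3-C2, and along the path O8-H8 lags behind C3-C2.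

What of the new bond at C3, set against the old one? Along the path C3-N9 lags behind C3-C2.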